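Take the two bonds to be made in `C/[N:3]=[N+:5](\C)[N-:4]c1cccc(Cl)c1.C[C:9]#[CH:8]>>C[N:3]1[N:5](C)[N:4](c2cccc(Cl)c2)[C:9](C)=[CH:8]1`: N3-C8 and N4-C9. As drawn, from left to right, this step is a 1,3-dipolar cycloaddition of an azimine to an alkyne.

Read the labels with me, starting with the azimine, a chain of three nitrogens: N3, N5 and N4. N3 carries a methyl group and is drawn double to N5, which holds its own methyl group and the formal plus charge. N4 holds the formal minus charge and the chlorophenyl ring. In the alkyne, C9 carries a methyl group and C8 a hydrogen. N3 joins the carbon with the hydrogen, N4 the carbon with the methyl group. N5 takes on no new partner: it stays bonded to N3, N4 and its methyl group.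

The drawing shows more. N3-N5 drops to a single bond, and C8-C9, drawn triple on the left, is drawn double on the right. Both formal charges are gone on the right, where you have a neutral five-membered ring running N3, N5, N4, C9, C8. Count it: three nitrogens from the azimine and two carbons from the alkyne.

A drawing gives you the atoms that meet and leaves open the energy and the place of the transition state, and for those you need the calculation. For everything ahead, barriers are counted from the complex of the two partners; unless something else is named they are given in electronic energy, in the gas phase, at B3LYP-D3(BJ)/def2-SVP. One convention for the bonds as well: bond orders are Wiberg bond orders in the IAO basis.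

Put your finger on N3 and C8, and on N4 and C9: these are the pairs to watch. 1% into the stretch of the path in which the bonds change, the electronic energy at B3LYP-D3(BJ)/def2-SVP in the gas phase stands at 11.7 kcal/mol above the complex of the two partners; N3-C8 is 2.51 Å long (bond order 0.06), N4-C9 is 2.70 Å long (0.05).

Where does the transition state lie? The transition state lies at 44% of the stretch of the path in which the bonds change. Judged by how far the bond changes have come, the transition state is early.

How high is the climb to it? The calculation gives a barrier in electronic energy above the complex of the two partners at B3LYP-D3(BJ)/def2-SVP in the gas phase that comes to 21.6 kcal/mol. Beside it stands a barrier in electronic energy above the complex of the two partners at ωB97M-V/def2-TZVP//B3LYP-D3(BJ)/def2-SVP in the gas phase that comes to 24.4 kcal/mol. Along the path the bonds change in one stage.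

Back to N3 and C8, and to N4 and C9. 96% into the stretch of the path in which the bonds change, the electronic energy at B3LYP-D3(BJ)/def2-SVP in the gas phase stands at 22.0 kcal/mol below the complex of the two partners; N3-C8 is 1.45 Å long (bond order 1.05), N4-C9 is 1.64 Å long (0.90). Mind you, at 96% of that stretch the path is not yet at its end: the energy there lies 25.2 kcal/mol above the minimum at the product end of the path. The whole step comes with a reaction energy in electronic energy between the minima at the two ends of the path at B3LYP-D3(BJ)/def2-SVP in the gas phase that comes to -47.2 kcal/mol.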